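Question: which bonds have to be made and broken in `C[C:4]#[CH:8].N#CC[S:1][OH:9]>>C[C:4](=[CH2:8])[S@:1](CC#N)=[O:9]`? The step drawn here, read from left to right, is a syn addition of a sulfenic acid to an alkyne over five centres, giving the vinyl sulfoxide. Answer: C8-H9 and C4-S1 have to form, and O9-H9 breaks. The alkyne `[CH:8]#[C:4]C` is a terminal one: C4 carries a methyl group, C8 carries one hydrogen, and a triple bond joins the two atoms. The sulfenic acid `N#CC[S:1][OH:9]` has S1 between a cyanomethyl group and O9, and O9 carries H9, the hydrogen that C8 receives. In the product, C4 bears the methyl group and S1, C8 bears two hydrogens, the former H9 among them, and C8-C4 is drawn as a double bond. S1, a stereocentre as drawn, bears the cyanomethyl group and a doubly bonded O9. In this class two molecules meet at the saddle point; its barriers here are measured from the separated molecules, at B3LYP-D3(BJ)/def2-SVP, gas phase, on that level's own geometries and harmonic frequencies. Zero-point energy is what a molecule's vibrations keep at absolute zero; a barrier takes in its change from starting point to saddle point. In electronic energy the barrier is 9.6 kcal/mol, with zero-point energy 7.8 kcal/mol: this step's correction comes to -1.8 kcal/mol. -1.3 kcal/mol is the median correction over 338 of the class's steps, and -1.6 kcal/mol to -0.7 kcal/mol holds four in five of them; the step told here lies under that range. Expect a further step's barrier with zero-point energy to be its electronic barrier less 1.3 kcal/mol, with a margin of 0.6 kcal/mol, as in at least four of five counted steps of the class. Applied here the rule yields 8.3 kcal/mol, the calculation 7.8 kcal/mol; that leaves 0.5 kcal/mol, which is inside the margin; the margin is the greater distance from the median to an end of the range, so a step past the end nearer the median may still fall inside it.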